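How high is the barrier when the halves of this molecule turn about the bond that links them? Here is the drawing: `COc1cc(C2CCN(CC(N)=O)CC2)ccc1Nc1ncc2c[cH:4][c:5](-[c:1]3[n:2]ccc[c:3]3[O:7]C)[n:8]2[n:6]1`. OrbMol v2 (a neural network potential) produced the energies and coordinates. No bond forms or breaks here; start and end carry the same drawing, and the only event in these notes is the turn about C1-C5. C1 belongs to a six-membered aromatic ring that also holds N2. C5 belongs to the five-membered half of a fused bicycle, and the six-membered half of that bicycle holds N6, which is bonded to the ring-fusion atom N8. At the far end of the bicycle sits a secondary amine leading to a benzene ring, and that ring carries a methoxy group and a piperidine. The piperidine nitrogen holds a short chain ending in a primary amide. I am setting that whole tail aside, as the turn happens at the opposite end of the fused system. The step is a biaryl-type turn through the plane. Next to the axis, C3 bears a methoxy group, N2 is bare, N8 belongs to a fused ring and C4 bears a hydrogen. Going through the plane brings C3 past C4 and N2 past N8. A second flat form, C3 beside N8, was left out.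

Now the questions I can put to the drawing. How far do the ring planes sit from each other at the minima? Which contact is the tightest on each edge once the rings line up? Does the linking bond stretch on the way through, and does the angle at C1 open up?

Time to walk through the shape, point by point. The angle between the two ring planes goes from about 45° in the first minimum to 0° in the transition structure and to about 50° in the second minimum. The dihedral angle C3-C1-C5-N8 is 180° at the saddle. On the edge where C3 faces C4, the closest contact at the transition state is O7···H4 at 2.18 Å. On the edge where N2 faces N8, the closest contact at the transition state is N2···N6 at 2.75 Å. C1-C5 keeps the value 1.47 Å from start to end, and the angle N2-C1-C5 is 118° at all three points. The potential was trained to match ωB97M-V with def2-TZVPD. With the geometry written down, I can turn to the energies for this path. Gas-phase electronic energy is meant, counted from the starting minimum. The path through the plane opens with a climb of 2.6 kcal/mol to the saddle point. A single initial conformer stands behind the barrier. End minus start is 0.0 kcal/mol, too little to call one the lower.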